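On seeing `c1c(Cn2cc(c(/[NH+:5]=[C:3](\c3ccc(cc3)F)C)n2)C#N)ccc(F)c1F.C[c:4]1[nH:2]cc[cH:9]1.c1(OP(=O)([O-])Oc2ccccc2)ccccc1>>c1cc(cc(c1F)F)Cn1cc(c(n1)[NH:5][C@@:3]([C@@H:9]1[C:4](=[NH+:2]C=C1)C)(C)c1ccc(cc1)F)C#N.c1c(OP(Oc2ccccc2)([O-])=O)cccc1`, the forecaster thought of ring carbon C9 of the pyrrole attacking the iminium carbon C3 of the substrate, with the diphenyl phosphate bound as a counterion. The drawing shows an addition of an indole or pyrrole to an iminium ion, with a phosphate beside both.

What might raise the barrier? The forecaster reasoned that the methyl and aryl groups on C3 should make attack there harder. It thought that the fluoroaryl group would stabilise the iminium in its ground state. Attack through the beta position of the pyrrole should cost more than attack through the alpha position. The forecaster argued that dearomatising the pyrrole with no deprotonation in this step would add cost. A tight ion pair should also temper the electrophile, and the phosphate should draw on the N5 proton.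

What might lower it? The forecaster judged that the cyano-substituted pyrazole would make C3 strongly electrophilic, and the methyl group at C4 would stabilise the developing cation. It expected the loss of soft modes to add only a moderate cost. Out of these opposing effects the forecaster inferred its figure for the barrier.

What of the forming bond? The forecaster reasoned that C3-C9 should be long at the saddle point, and the groups on C3 should keep it stretched.

How large is the barrier, then? Both geometries and energies were computed with OrbMol v2, a neural network potential. Barriers count from the minimum on the reactant side, in gas-phase free energy (298 K and 1 atm, low modes after Grimme), unless noted; at the reactant end the molecules lie together as a single complex. The computation gives a barrier of 17.6 kcal/mol. The blind forecast of 18.0 kcal/mol for the barrier ended up 0.4 kcal/mol too high. The path began from one starting conformer.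

And the product? The step comes with a reaction energy of 12.3 kcal/mol, from one end of the path to the other, the products lying together as an ion pair.

Which bonds change? As drawn, C3-C9 forms, C3-N5 drops to a single bond, C9-C4 falls to a single bond and C4-N2 becomes double. The formal positive charge stands on N5 in the reactant and on N2 in the product. GFN2-xTB supplied the Wiberg bond orders. The saddle point has C3-N5 with a bond order of 1.29 at the saddle, C9-C4 with a bond order of 1.22 and C4-N2 with a bond order of 1.43. For the forming bond it has C3-C9 with a bond order of 0.42.

How long is that bond? The optimised structures have a C3-C9 length of 1.60 Å at the path's end and C3-C9 at 2.04 Å in the transition structure. The guess of 2.10 Å for C3-C9 was 0.06 Å too long. The potential was built to copy ωB97M-V with def2-TZVPD. To agree with DFT on steps of this kind, the energy of the saddle point was raised by four tenths of a kcal/mol.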